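`COCS[C:7]([O:2][CH2:5][CH:3]=[CH2:4])=[S:8]`

Two bonds claim your attention here, S8-C4 to be made and O2-C5 to be broken, and you read them off this reaction: `COCS[C:7]([O:2][CH2:5][CH:3]=[CH2:4])=[S:8]>>COCS[C:7](=[O:2])[S:8][CH2:4][CH:3]=[CH2:5]`. As drawn, from left to right, this step is a [3,3] rearrangement of an O-allylic thiono compound to the S-allylic thiolo compound, drawn as one step. What is the reactant, then? Take C7: it is a thiocarbonyl carbon, double-bonded to S8 and single-bonded to O2 and to a further sulfur, and that further sulfur carries a methoxymethyl group. O2 bears the allyl chain, with C5 as the methylene end attached to oxygen, C3 as the methine carbon in the middle and C4 as the terminal methylene of the double bond. What does the product look like? C7 is a carbonyl carbon there: C7-O2 rises to a double bond and S8-C7 drops to a single bond. Where does the allyl chain stand in the product? It is bonded to S8 through C4, the terminal alkene carbon of the reactant. C5-C3 rises to a double bond, C3-C4 drops to a single bond, and C5 is the terminal methylene of the product. What do these three carbons carry? C3 has one hydrogen, and C4 and C5 have two each. No structure was relaxed in a solvent model: each such model acts on the gas-phase geometries as they are; all barriers rest on electronic energies from B3LYP-D3(BJ)/def2-SVP; every barrier is taken from the reactant at its lowest located minimum. In the gas phase this step's barrier is 23.2 kcal/mol; in a conductor-like polarizable continuum model of toluene it is 22.6 kcal/mol: a change of -0.6 kcal/mol. Taking the 367 counted steps of the class together, the median shift of the barrier is -0.9 kcal/mol; eight of ten lie between -1.3 kcal/mol and -0.3 kcal/mol; this step belongs to those counted and lies within that span. Where a further step of this class comes in, take 0.9 kcal/mol off the value in the gas phase, and the result estimates that step's barrier in the conductor-like model of toluene, the margin being 0.6 kcal/mol (so far does the span reach from its median); the margin speaks of the shift alone and leaves open whether the continuum model is right; with 0.6 kcal/mol of margin on 0.9 kcal/mol, eight cases of ten share the sign of the shift, while its size runs from -1.3 kcal/mol to -0.3 kcal/mol. Taking this step as the case, 23.2 kcal/mol less 0.9 kcal/mol is 22.3 kcal/mol; computed in the conductor-like model of toluene, the barrier is 22.6 kcal/mol; the two lie 0.3 kcal/mol apart, inside the margin; without the 0.9 kcal/mol of the rule the gap is 0.6 kcal/mol.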